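How far along its path does the saddle point of the step `[N-:9]=[N+:2]=[O:1].CC(=O)O[C:5]1=[CH:7]CCC1>>CC(=O)O[C@:5]12CCC[C@H:7]1[O:1][N:2]=[N:9]2` lie, and where does this step stand among its like?

The ring of atoms in which the bonds change at the saddle point has five members: O1, N2 and N9 from one partner, C5 and C7 from the other. The step drawn here, read from left to right, is a 1,3-dipolar cycloaddition of nitrous oxide to an alkene.

The nitrous oxide, `[N-:9]=[N+:2]=[O:1]`, is a chain of three atoms: O1 is bonded to N2, and N2 is bonded to N9. Each of these links is drawn as a double bond, with the formal positive charge on N2 and the formal negative charge on N9. The alkene, `CC(=O)O[C:5]1=[CH:7]CCC1`, is a ring of five carbon atoms with one double bond, C7-C5. C5 bears the acetate group through its ester oxygen and carries no hydrogen. C7 bears one hydrogen. Three methylene groups close the carbon ring from C7 back to C5, and a methylene group therefore stands next to each of the two alkene carbons.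

Two new bonds form in this step. O1 attaches to C7, which makes O1-C7 a new bond, and N9 attaches to C5, which makes N9-N2's terminal atom the partner of the acetate-bearing carbon in the new bond N9-C5. No bond breaks outright in the structures as drawn. O1-N2 drops to a single bond, and C7-C5 drops to a single bond. The link between the two nitrogen atoms is drawn as a double bond on both sides of the arrow, and the formal charges drawn on N2 and N9 are absent from the product.

In the product, `CC(=O)O[C@:5]12CCC[C@H:7]1[O:1][N:2]=[N:9]2`, O1, N2, N9, C5 and C7 stand in one ring, which shares the bond between C5 and C7 with the carbon ring. C5 now carries the acetate oxygen, N9, C7 and a ring methylene group. C7 carries O1, C5, a ring methylene group and its one hydrogen. Both carbons are drawn as stereocentres, and the acetate group itself keeps all its bonds as drawn.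

Energies are electronic, at B3LYP-D3(BJ)/def2-SVP in the gas phase, counted from the complex of the two partners; how far a bond has come means the share made of its change in Wiberg bond order between the path's two ends. 28.3 kcal/mol up to the saddle point, -6.4 kcal/mol from end to end of the path. The saddle point in numbers: O1-C7 2.09 Å (bond order 0.33) and N9-C5 2.05 Å (bond order 0.39). At the saddle point the two forming bonds have come 38% of their way on the mean; its class, 71 steps computed alike, has a median of 42%, with eight of ten from 39% to 46%: this step lies at the lower edge of that span, within a point of its end. These steps split at their median reaction energy, +0.9 kcal/mol: the half with the lower reaction energies has its saddle points at a median of 40%, the other half at 44%: in this class the bonds have come less far at the saddle points of the steps with the lower reaction energies; this step is of the half with the lower reaction energies. Taken class by class, 87 classes computed alike: the classes' saddle points lie at a median of 27% in the third with the most downhill median reaction energies (-107.9 kcal/mol to -31.5 kcal/mol), 39% in the middle third, 51% in the third at the uphill end (-9.5 kcal/mol to +39.7 kcal/mol); this step's class, at +0.9 kcal/mol, belongs to the last third; for related steps textbooks know this direction, the more downhill the earlier the saddle point, as the Hammond postulate. Within 4 points of the median of this step's class: there lie eight of ten or more of its steps, and so much a next step of the class has to allow for; less far the lower that next step's reaction energy. For steps of this kind the more reliable ωB97M-V/def2-TZVP puts the reaction energy about 6 kcal/mol lower than B3LYP-D3(BJ)/def2-SVP does, which would make it about -12 kcal/mol for this step. At ωB97M-V/def2-TZVP the median reaction energy for this step's class would be about -5 kcal/mol in place of +0.9 kcal/mol, so over half of the steps counted for it are downhill, not uphill.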